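At the reactant end of the path nothing has happened yet: there are two separate small molecules, and every bond is still as drawn. The reaction as drawn is `C[C:8](C)=[S+:3][O-:9].C[C:4]#[C:6]c1ncco1>>C[C:8]1(C)[S:3][O:9][C:6](c2ncco2)=[C:4]1C`. As drawn, from left to right, this step is a 1,3-dipolar cycloaddition of a sulfine (a thiocarbonyl oxide) to an alkyne.

Take the sulfine `C[C:8](C)=[S+:3][O-:9]`. Its working part is a chain of three atoms, C8, S3 and O9. C8 carries two methyl groups and has a double bond to S3. S3 carries the formal positive charge and has a single bond to O9, which carries the formal negative charge. C8 bears no hydrogen, and the two methyl groups on it are the same.

Now the alkyne `C[C:4]#[C:6]c1ncco1`. C4 and C6 are joined by a triple bond. C4 carries a methyl group. C6 carries an oxazole ring of five atoms as drawn: three carbons, one nitrogen and one oxygen. The ring is attached through its carbon that stands between the nitrogen and the oxygen. The two ends of the triple bond therefore bear different groups, a methyl group on one and a ring on the other.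

Reading across the arrow, two bonds form. C8-C4 joins the carbon end of the chain to the methyl-bearing alkyne carbon. O9-C6 joins the oxygen end of the chain to the oxazole-bearing alkyne carbon. C8-S3 drops to a single bond. C4-C6 goes from a triple bond to a double bond. S3-O9 is drawn as a single bond on both sides of the arrow.

The product is `C[C:4]1=[C:6](c2ncco2)[O:9][S:3][C:8]1(C)C`. It has a new five-membered ring, and going round it one meets C8, S3, O9, C6 and C4. C8 now has four single bonds: to its two methyl groups, to S3 and to C4. S3 sits between C8 and O9 and carries no formal charge, and neither does O9. C6 and C4 share the ring's double bond, with the oxazole ring and O9 on C6 and the methyl group on C4. The oxazole ring is drawn the same on both sides of the arrow.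

At the saddle point the reacting atoms form a ring of five atoms.

A bond's progress is the share made of its change in Wiberg bond order from end to end of the path; the energies, electronic, in the gas phase, at B3LYP-D3(BJ)/def2-SVP, count from the complex of the two partners. The step has a barrier of 25.2 kcal/mol and a reaction energy of -47.5 kcal/mol. At the saddle point C8-C4 measures 2.15 Å (bond order 0.39) and O9-C6 measures 2.28 Å (bond order 0.23). There the two forming bonds have come 31% of their way on the mean; in its class, 405 steps computed alike, the median is 30% and eight of ten lie between 28% and 31%: this step lies at the upper edge of that span, within a point of its end. These steps split at their median reaction energy, -57.5 kcal/mol: the more downhill half has its saddle points at a median of 29%, the other half at 30%: within a point of each other: in this class the two halves do not part; this step is of the less downhill half. Three classes, computed alike and ordered by their median reaction energies, each with that median and, behind it, the median of how far the bonds have come at its saddle points: this step's class, 405 steps: -57.5 kcal/mol, 30%; a 4 pi electrocyclic ring closure of a pentadienyl cation, 43 steps: -19.5 kcal/mol, 29%; a [2+2] cycloreversion of a beta-lactone to a ketene and a carbonyl compound, 143 steps: +25.4 kcal/mol, 62%. On a next step of this step's class allow for 2 points to either side of the class's median: eight of ten or more of its steps lie within that. A basis as small as def2-SVP describes oxidised sulfur poorly. On the same geometries the more reliable ωB97M-V/def2-TZVP gives this step a barrier of 32.0 kcal/mol and a reaction energy of -40.7 kcal/mol. At ωB97M-V/def2-TZVP the median reaction energy for this step's class would be about -50 kcal/mol in place of -57.5 kcal/mol.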